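`CC(O)[NH:5][O:4][CH2:9]O`

Two bonds are at stake, C9-N5 and C9-O4, in the reaction `CC(O)[NH:5][O:4][CH2:9]O>>C[C@H](O)[N@@H+:5]([O-:4])[CH2:9]O`. The class of this step gathers steps that start from one molecule, drawn from two public data sets and recomputed at one level, in each of which, as here, a carbon-nitrogen bond forms and a carbon-oxygen bond breaks. Membership goes by the changing bonds and by which of them share an atom, not by what else the molecule bears; the largest member has 10 non-hydrogen atoms. The reactant is an uncharged open-chain molecule of seven non-hydrogen atoms, with no ring. At one end, a methyl group stands on a carbon that also bears a hydroxy group and N5. N5 carries one hydrogen and is bonded directly to O4, and O4 links N5 to C9. C9 is a methylene carbon, and its remaining heavy neighbour is a second hydroxy group. The three reacting atoms lie in a row along the chain, with O4 between N5 and C9. C9 is the atom common to both changing bonds: C9-O4 breaks and C9-N5 forms in the same step, between C9 and two atoms that are neighbours in the chain. New in the product is the C9-N5 bond. N5 now bears C9, O4, its hydrogen and the carbon with the methyl and hydroxy groups, and it carries a formal positive charge. O4, bonded to N5 alone, carries a formal negative charge, and C9 bears N5, its hydroxy group and two hydrogens. The product is drawn with a defined configuration at N5 and at the carbon bearing the methyl group, and the reactant is drawn with none. In this class one molecule passes through the saddle point; its barriers here are measured from the minimum at the reactant end of the path, at B3LYP-D3(BJ)/def2-SVP, on that level's own geometries and harmonic frequencies, the gas ideal at 1 atm, 298.15 K. To reach a free energy of activation the electronic barrier is corrected for zero-point energy, for thermal enthalpy and, through minus the temperature times its change, for entropy. This step's barrier goes from 69.9 kcal/mol in electronic energy to 68.2 kcal/mol in free energy: by -1.7 kcal/mol. Among 111 steps of this class the correction runs from -2.4 kcal/mol to -0.5 kcal/mol in four cases of five, with -1.6 kcal/mol as its median; the step told here lies inside that range. An estimate for a further step of the class: its electronic barrier with 1.6 kcal/mol taken off, give or take 1.1 kcal/mol; at least four counted steps in five bear that out. 69.9 kcal/mol less 1.6 kcal/mol leaves 68.3 kcal/mol; computed: 68.2 kcal/mol; the gap, 0.1 kcal/mol, lies inside the margin.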